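What sits on the reacting atoms of `C/[N+:3]([CH2-:5])=[CH:6]\C#N.N#CC[CH:4]=[CH2:9]>>C[N:3]1[CH2:5][C@@H:4](CC#N)[CH2:9][C@H:6]1C#N`? In the species on the left, N3 carries a methyl group and the formal positive charge, and it stands between two carbons. C5 is a methylene end with the formal negative charge. C6 is double-bonded to N3 and bears one hydrogen and a cyano group. This azomethine ylide therefore has a cyano group directly on one of its two carbon ends, and only hydrogens on the other.

And the alkene? Here C9 is a terminal methylene carbon with two hydrogens. C4 carries one hydrogen and a cyanomethyl group, which places the cyano group of this partner one carbon away from C4. Each partner thus brings one cyano group, but only in the azomethine ylide does it stand on a reacting atom.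

Which atoms join? The chain C5, N3, C6 offers two carbon ends, and the alkene offers two carbons. The product as drawn gives the pairing: C5-C4 forms and C6-C9 forms in the same step, and C9-C4 and N3-C6 drop to single bonds. The endo label belongs to the transition state of this step.

What comes out? The product `C[N:3]1[CH2:5][C@@H:4](CC#N)[CH2:9][C@H:6]1C#N` is a pyrrolidine, a saturated five-membered ring with one nitrogen. Going round the ring, one meets N3, C5, C4, C9 and C6, and then N3 again. The methyl group stays on N3, the cyanomethyl group on C4 and the cyano group on C6, with C9 as the ring methylene between the two substituted carbons. C4 and C6 are stereocentres as drawn. The formal charges of N3 and C5 are gone, and the product is a neutral amine.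

How high is the barrier of this step?

Each number in a solvent rests on single points at the gas-phase geometries, in electronic energy at B3LYP-D3(BJ)/def2-SVP, and is set against the gas phase; the barrier is counted from the complex of the two partners; up to 0.5 kcal/mol counts as about the same.

The calculation finds a barrier of 5.5 kcal/mol in the gas phase.

Acetonitrile raises the barrier by 1.0 kcal/mol in the conductor-like model and raises it by 1.3 kcal/mol in SMD.

Toluene raises the barrier by 0.6 kcal/mol in the conductor-like model and raises it by 0.9 kcal/mol in SMD.

Acetonitrile and toluene leave the barrier about where the other does, 0.4 kcal/mol apart, both in the conductor-like model.

Charges are IAO charges.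

The labelled atoms are N3, C5 and C6 of the azomethine ylide and C4 and C9 of the alkene, where C6-C9 forms, C5-C4 forms, and C9-C4 and N3-C6 drop to single bonds.

The labelled atoms bear 0.12 e less charge, whatever its sign, at the transition state than at the reactant end of the path.

Take 100 steps computed alike whose labelled atoms bear over 0.10 e less charge, signs aside, at the transition state: acetonitrile in the conductor-like model lowers the barrier in 31 of them, leaves it about the same in 36 and raises it in 33; this step is among the 33 with the higher barrier; in SMD acetonitrile raises this step's barrier.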